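On seeing `CC(C)(N)NC=O` drawn beside its three fragments, the forecaster pictured one cyclic passage of atoms. It reasoned that the formyl hydrogen would travel like a hydride from the carbonyl carbon to a saturated methyl carbon. The forecaster judged a departing carbon group to be a poor acceptor of hydrogen. It reasoned that no acidic or basic partner would assist the transfer, and that the angles at the migrating hydrogen would be awkward. On all this the forecaster expected a very high barrier, above that of ordinary sigmatropic or retro-ene steps. The hydrogen was expected to be roughly midway in flight at the saddle point, so its bond to the formyl carbon should be stretched beyond a normal bond of carbon to hydrogen. The forecaster thought that the bond from nitrogen to the formyl carbon would have to be largely severed for carbon monoxide to begin to take shape, and that it should be correspondingly long. The forecaster reasoned that stable small molecules would be released while several bonds had to be paid for, so the balance should be only moderately unfavourable and the transition state should be central.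

The labelled reaction is `C[C:9](N)([NH:6][CH:1]=[O:7])[CH3:8]>>[O+:7]#[C-:1].[H]/[N:6]=[C:9](/C)N.[CH4:8]`. As drawn, H1 sits on the formyl carbon C1, which is joined to O7 and to N6. N6 is joined to the quaternary carbon C9, and C9 carries the methyl carbon C8, a second methyl group and an amino group. Three bonds break and one bond forms. C1-H1 breaks, C9-C8 breaks and N6-C1 breaks, while C8-H1 forms. The fragments are carbon monoxide `[C-:1]#[O+:7]`, the amidine `[H]/[N:6]=[C:9](/C)N` and methane `[CH4:8]`. In the amidine C9-N6 rises to a double bond, and in carbon monoxide C1-O7 rises to a triple bond. The atoms C1, N6, C9, C8 and H1 make up a ring of five at the transition state, and O7 lies outside it.

The geometry of the hydrogen transfer comes next. The reactant minimum has a C1-H1 distance of 1.12 Å at the reactant end of the path, and the optimised saddle point has a C1-H1 distance of 1.36 Å at the transition state. The forecast of 1.45 Å for C1-H1 was 0.09 Å too long, which counts as a hit. On the receiving side the structure shows a C8-H1 distance of 1.43 Å, and in methane the finished bond reaches a C8-H1 distance of 1.10 Å at the product end of the path. The methyl group starts from a C9-C8 distance of 1.54 Å at the reactant end of the path and stands at a C9-C8 distance of 2.51 Å at the transition state. The amide bond starts from an N6-C1 distance of 1.36 Å at the reactant end of the path, and the saddle point keeps an N6-C1 distance of 1.53 Å at the transition state. As to this bond, the forecast of 1.95 Å for N6-C1 was 0.42 Å too long.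

The motion across the saddle point is characterised by a single imaginary frequency of 1403i cm-1. In that mode, of the stretching of the four forming and breaking bonds in the imaginary mode, C8-H1 makes up 55%, and of the stretching of the four forming and breaking bonds in the imaginary mode, C1-H1 makes up 44%.

How far has each bond come? For this question the bond orders are of Wiberg's kind, in the IAO basis and the charges are IAO charges, at B3LYP-D3(BJ)/def2-SVP. By this count C9-C8 has made 71% of its change in bond order at the transition state, while N6-C1 has made 29% of its change in bond order. For the two bonds to hydrogen, at the transition state, C1-H1 and C8-H1 are about equally far along, and along the path C1-H1 and C8-H1 change together. The carbonyl bond outside the ring has a bond order of 1.99 for C1-O7 at the transition state, and the future double bond has a bond order of 1.26 for C9-N6. The methyl carbon carries a charge of -0.40 e on C8 at the reactant end of the path and a charge of -0.62 e on C8 at the transition state. Over the whole set, the four forming and breaking bonds have made 47% of their change in bond order on average, and the calculation assigns a synchronicity of 0.83 at the transition state. The path has a single stage. On the position of the saddle point along the path, the blind forecast that the transition state would be central holds: this is a central transition state.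

The energies remain, and what follows is electronic energy at ωB97M-V/def2-TZVP on geometries from B3LYP-D3(BJ)/def2-SVP in the gas phase wherever nothing else is named, with each barrier counted from the minimum at the reactant end of the path. The fragmentation comes with a 16.1 kcal/mol reaction energy in electronic energy between the minima at the two ends of the path at ωB97M-V/def2-TZVP//B3LYP-D3(BJ)/def2-SVP in the gas phase. The geometry level itself yields a barrier of 81.9 kcal/mol in electronic energy above the minimum at the reactant end of the path at B3LYP-D3(BJ)/def2-SVP in the gas phase. A second functional yields a barrier of 89.0 kcal/mol in electronic energy above the minimum at the reactant end of the path at M06-2X/def2-TZVP//B3LYP-D3(BJ)/def2-SVP in the gas phase. The reference functional returns a barrier of 89.0 kcal/mol in electronic energy above the minimum at the reactant end of the path at ωB97M-V/def2-TZVP//B3LYP-D3(BJ)/def2-SVP in the gas phase. The blind forecast of 72.0 kcal/mol for the barrier in electronic energy above the minimum at the reactant end of the path at ωB97M-V/def2-TZVP//B3LYP-D3(BJ)/def2-SVP in the gas phase was 17.0 kcal/mol too low.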